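Let us put the step on the board and read what is drawn: `Fc1cc(F)cc([C:4]2=[CH:7][CH:3]=[CH:1][CH2:8][S:6]2)c1>>Fc1cc(F)cc([C:4](/[CH:7]=[CH:3]\[CH:1]=[CH2:8])=[S:6])c1`.

On the left stands a six-membered ring of five carbons and one sulfur. S6 is bonded to two ring carbons. One of them is C8, a methylene carbon whose other neighbour in the ring is C1. The other is C4, which carries the aryl group, a benzene ring with two fluorine atoms, each meta to the point where C4 is attached. C4 is double-bonded to C7, and C3 is double-bonded to C1. C7, C3 and C1 each carry one hydrogen.

On the right the ring is gone. The chain runs from C4 through C7, C3 and C1 to a methylene end at C8, and S6 is bonded to C4 alone, as a thiocarbonyl sulfur.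

As drawn, from left to right, this step is a six-electron ring opening of a 2H-thiopyran, in which the bond from sulfur to the saturated ring carbon breaks, to an open-chain thiocarbonyl compound with a cis middle double bond.

Setting the two drawings side by side, we see that S6-C8 breaks. S6-C4 rises to a double bond. C8-C1 rises to a double bond. C3-C7 rises to a double bond. C1-C3 drops to a single bond. C7-C4 drops to a single bond. S6-C8 is the bond that vanishes from the drawing, and that is the bond we follow.

We need two conventions on the board.

The setting, unless another is named: electronic energy, B3LYP-D3(BJ)/def2-SVP, the gas phase, with a barrier measured from the minimum at the reactant end of the path.

By bond order is meant the Wiberg bond order in the IAO basis.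

Now to the path, with our eyes on S6 and on C8, the methylene carbon at the other end of the bond.

The point at 2% of the stretch of the path in which the bonds change has an electronic energy at B3LYP-D3(BJ)/def2-SVP in the gas phase of 6.8 kcal/mol above the minimum at the reactant end of the path, with 1.95 Å for S6-C8 (bond order 0.94).

By what point of the stretch has S6-C8 made half of its change?

S6-C8 has made half of its change by 51% of the stretch of the path in which the bonds change.

Where does the transition state lie?

The transition state comes at 67% of that stretch.

How high does the transition state stand?

The climb comes out as a barrier that comes to 25.9 kcal/mol in electronic energy above the minimum at the reactant end of the path at B3LYP-D3(BJ)/def2-SVP in the gas phase. Right beside it stands a barrier that comes to 33.2 kcal/mol in electronic energy above the minimum at the reactant end of the path at ωB97M-V/def2-TZVP//B3LYP-D3(BJ)/def2-SVP in the gas phase.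

How far has the bond change come at the transition state?

Judged by how far the bond change has come at the transition state, 73% (under 40% early, over 60% late), the transition state is late; the per cent of the stretch says where it lies on the way, which is another measure.

Along the path the bonds change in one stage.

Once more we turn to S6 and C8.

The point at 98% of the stretch of the path in which the bonds change has an electronic energy at B3LYP-D3(BJ)/def2-SVP in the gas phase of 24.2 kcal/mol above the minimum at the reactant end of the path, with 2.90 Å for S6-C8 (bond order 0.12).

At 98% of that stretch the path is not yet at its end: the energy there lies 4.0 kcal/mol above the minimum at the product end of the path.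

For the whole step we have a reaction energy that comes to 20.2 kcal/mol in electronic energy between the minima at the two ends of the path at B3LYP-D3(BJ)/def2-SVP in the gas phase.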